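`C[C:6]#[N+:8][N-:1]/[C:4](C)=[N:3]/C1CC1`

The one bond you have to make is C6-N3, and you can read it off the drawing: `C[C:6]#[N+:8][N-:1]/[C:4](C)=[N:3]/C1CC1>>C[c:6]1[n:8][n:1][c:4](C)[n:3]1C1CC1`. The step drawn here, read from left to right, is a ring closure of an N-imidoyl nitrile imine to a 4H-1,2,4-triazole. No bond has to break outright, and both sides hold the same atoms.

Now walk along the reactant. N3 holds the cyclopropyl ring and is doubly bonded to C4. C4 bears a methyl group and is joined to N1, which carries the formal negative charge. N1 is joined to N8, which carries the formal positive charge. N8 is triple-bonded to C6, and C6 holds the other methyl group. The chain therefore runs C6, N8, N1, C4, N3, and joining its two ends closes a ring. The product is a five-membered ring.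

What else changes? Write the product with alternating bonds and you see it. N1-C4 rises to a double bond. C4-N3 drops to a single bond. C6-N8 drops to a double bond.

That leaves you with some questions. How far apart are the two ends of the new bond at the saddle point? How much of the bonding has changed by then? Does charge shift at either end? How high is the barrier, and where does the step end?

Take the distance. The calculation has C6-N3 at 2.45 Å at the transition state, set against C6-N3 at 1.38 Å at the product end of the path.

Now the bonding. The bond orders are of Wiberg's kind, in the IAO basis and the charges are IAO charges, at B3LYP-D3(BJ)/def2-SVP. C6-N3 has made 12% of its change in bond order at the transition state, with a bond order of 0.19 for C6-N3. What about the bonds along the chain? The same structure has a bond order of 1.17 for N1-C4, a bond order of 2.26 for C6-N8 and a bond order of 1.68 for C4-N3.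

And the charges at the two ends? At one end, the calculation shows 0.07 e on C6 at the reactant end of the path and 0.13 e on C6 at the transition state. At the other end, you read -0.38 e on N3 at the reactant end of the path and -0.36 e on N3 at the transition state.

Where does all this place the saddle point between reactant and product? The transition state is early, and the path has a single stage.

Now the height of the climb. Energies are given in enthalpy at M06-2X/def2-TZVP//B3LYP-D3(BJ)/def2-SVP in the gas phase, unless something else is named, and a barrier is counted from the reactant at its lowest located minimum. The step costs a barrier of 5.5 kcal/mol in enthalpy above the reactant at its lowest located minimum at M06-2X/def2-TZVP//B3LYP-D3(BJ)/def2-SVP in the gas phase.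

Where does it end? The step closes with a reaction energy in enthalpy between the separate, relaxed molecules of the two sides at M06-2X/def2-TZVP//B3LYP-D3(BJ)/def2-SVP in the gas phase that comes to -57.2 kcal/mol.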